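`CC(C)(c1ccc(F)cc1)[C:9]#[CH:3].Cl[B:5](Cl)[Cl:1]`

C3-B5 and C9-Cl1 have to be made and B5-Cl1 has to be broken in `CC(C)(c1ccc(F)cc1)[C:9]#[CH:3].Cl[B:5](Cl)[Cl:1]>>CC(C)(c1ccc(F)cc1)/[C:9](=[CH:3]/[B:5](Cl)Cl)[Cl:1]`. As drawn, from left to right, this step is a haloboration of an alkyne, boron and the halogen adding to one side over four centres. The left side holds two separate molecules. One is a terminal alkyne, in which C3 is the end carbon of the triple bond and bears a hydrogen, while C9 is its inner carbon. The group on C9 is a quaternary carbon carrying two methyl groups and a benzene ring, and that ring has a fluorine para to the point of attachment. The other molecule is boron trichloride, with B5 as its boron and Cl1 as one of three chlorines that are alike as drawn. The right side holds one molecule, an alkenyl dichloroborane. Boron sits on the terminal carbon through the new bond C3-B5, and chlorine sits on the inner carbon through the new bond C9-Cl1. That chlorine is the atom Cl1 of the left side: B5-Cl1 is lost in the same step, and the position it held on boron is taken by C3. C3-C9 is drawn triple on the left and double on the right. The drawing fixes the geometry of this double bond: B5 and Cl1 stand cis to each other across C3-C9, and the quaternary carbon stands trans to B5. Both reaction energies are differences between the separate, relaxed molecules of the two sides, product side less reactant side; the class is one in which two molecules become one; geometries, harmonic frequencies and energies are all computed at B3LYP-D3(BJ)/def2-SVP in the gas phase. This step's reaction energy: -23.8 kcal/mol in electronic energy, -20.8 kcal/mol with zero-point energy; the correction is +3.0 kcal/mol. Zero-point energy is what vibrations hold even at absolute zero, and the correction is its change from the reactant side to the product side; one molecule made from two has more vibrations than the two had together. Over 30,156 computed steps of every class in which two molecules become one (up to 28 non-hydrogen atoms), the correction has a median of +4.5 kcal/mol, and four in five lie between +3.4 kcal/mol and +5.6 kcal/mol; where no class is known, the rule by the count of molecules serves: add 4.5 kcal/mol to the electronic reaction energy and keep a margin of 1.1 kcal/mol. That count is mostly of cycloadditions, though, and a whole class of any kind can lie outside its margin. Counting this class alone, 87 steps give a median correction of +2.7 kcal/mol, four in five between +2.4 kcal/mol and +3.0 kcal/mol; the step told here stands at the upper end of that range. The class's rule gives a further step's reaction energy with zero-point energy as its electronic reaction energy plus 2.7 kcal/mol, and its margin is 0.3 kcal/mol, that range's farthest reach from its median, which covers at least four in five of the counted steps; such a margin covers the correction alone and says nothing of how accurate either reaction energy is. Worked on this step, the rule by the count of molecules gives -19.3 kcal/mol; the calculation has -20.8 kcal/mol; the two lie 1.5 kcal/mol apart, outside the count's margin of 1.1 kcal/mol. By the class's rule the estimate is -23.8 kcal/mol plus 2.7 kcal/mol, or -21.1 kcal/mol: a gap of 0.3 kcal/mol to the computed -20.8 kcal/mol, inside that rule's margin of 0.3 kcal/mol; of the two the class's rule lands nearer.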